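I read the drawing before anything else. The reactant is `[H]/N=C(N)/[C:3](C)=[C:2](\[NH2:7])[CH2:1]C`. C2 and C3 share the double bond. C2 carries the amino nitrogen N7 and the ethyl group, whose methylene carbon is C1. C3 carries a methyl group and the amidine carbon. That is all that sits on the reacting atoms.

Now the product, `[H]/N=C(\N)[C:3](C)([C-:2]=[NH2+:7])[CH2:1]C`. C1 is bonded to C3 there. So C1-C3 forms and C1-C2 breaks. The ethyl group has changed its neighbour across the old double bond. C3 now has four carbon substituents. C2 is drawn with a negative formal charge and a double bond to a positive N7. C1, C2 and C3 make up the ring of three atoms at the saddle point.

What would one expect from the structures alone? The forecaster judged the product to be much less stable than the reactant. It reasoned that the transition state should therefore look like the product. The forecaster noted that the migrating carbon is a primary alkyl carbon, and it thought that such a carbon could do little to support a bridge of three centres. Help was expected only from the lone pair on N7 and, weakly, from the amidine. The forecaster concluded that the climb should be very costly. For the geometry, it pictured an unsymmetrical bridge. The old bond to C2 should be stretched beyond the length of the new bond to C3. By share of bond-order change, the breaking bond was expected to be further along than the forming one.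

I turn to the geometry of the saddle point. The calculation finds that C1-C3 at the transition state, 2.05 Å, is longer than C1-C2, 1.95 Å. On the forming bond: the blind forecast of 2.05 Å for C1-C3 at the transition state was exactly right, which counts as a hit. On the breaking bond: the forecast of 2.25 Å for C1-C2 was 0.30 Å too long.

How far has each bond come? I need a convention for that: charges are IAO charges and bond orders are Wiberg bond orders in the IAO basis, at B3LYP-D3(BJ)/def2-SVP on the data set's geometries. The bridge shows a C1-C3 bond order of 0.45 at the transition state and a C1-C2 bond order of 0.47. In shares of change, C1-C3 stands at 47% of its change in bond order, and C1-C2 stands at 55% of its change in bond order. On the two changing bonds: the blind forecast that C1-C2 would be further along than C1-C3 at the transition state has the numbers leaning in its favour: the shares of change put C1-C2 ahead, though the lead is not wide enough on every measure for a firm call. The calculation also finds that on average the two forming and breaking bonds stand at 51% of their change in bond order at the transition state. On where that places the transition state: the saddle point is central.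

What of the two bonds beside the bridge? The calculation gives a C2-N7 bond order of 1.36 at the transition state and a C2-C3 bond order of 1.33. Where does the charge sit in the three-membered ring? I find C1 with a charge of -0.18 e, C2 with a charge of -0.15 e and C3 with a charge of 0.02 e.

Only now the energies. The convention comes before them: the level is B3LYP-D3/TZVP in the gas phase and the energies are given in electronic energy, unless something else is named; a barrier is counted from the reactant as the data set optimised it on its own. The RGD1 data set gives the energies, at B3LYP-D3/TZVP; ours, on the set's geometries, are the bond orders and charges, at B3LYP-D3(BJ)/def2-SVP; the set assigned the saddle point to this reaction with a trained classifier, and it reports no path followed from it at a DFT level.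

How high is the climb? The calculation gives a barrier of 78.7 kcal/mol in electronic energy at B3LYP-D3/TZVP in the gas phase (above the reactant as the data set optimised it on its own). On the barrier: the blind forecast of 65.0 kcal/mol for the barrier in electronic energy at B3LYP-D3/TZVP in the gas phase (above the reactant as the data set optimised it on its own) was 13.7 kcal/mol too low.

How do the two sides compare? The calculation gives a reaction energy in electronic energy at B3LYP-D3/TZVP in the gas phase (between the molecules of the two sides, each as the data set optimised it on its own) that comes to 37.3 kcal/mol. For the way back, the calculation gives a 41.4 kcal/mol reverse barrier in electronic energy at B3LYP-D3/TZVP in the gas phase (above the product as the data set optimised it on its own).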